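I start with what is drawn. The dipole is `[O-:3][N+:9]#[C:2]Cl`, with a chlorine on C2, then N9, then O3 carrying the negative formal charge. The alkene partner is `O=C1CCC[CH:4]=[C:1]1Cl`, a six-membered ring. C1 carries a chlorine and sits next to the carbonyl carbon. C4 carries one hydrogen and sits next to a ring methylene. The bond C2-C1 forms and the bond O3-C4 forms. The reacting atoms make a ring of five atoms at the saddle point. The product is `O=C1CCC[C@@H:4]2[O:3][N:9]=[C:2](Cl)[C@:1]12Cl`, two rings sharing C1 and C4.

What would one expect before any number? The forecaster reasoned that C1 has no hydrogen left and that bonding to it should be costly. It reasoned that the conjugation with the carbonyl group would be given up, and it expected this to push the barrier above that of a simple terminal alkene. For the reaction energy, the forecaster reasoned that two pi bonds would be traded for two sigma bonds, and it expected a strongly negative value. It thought that the lost conjugation and the fused product would take something away from that.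

Now I need an energy, and a convention for it: barriers are counted from the separated molecules; unless something else is named they are given in electronic energy, in the gas phase, at ωB97M-V/def2-TZVP//B3LYP-D3(BJ)/def2-SVP. The saddle point then stands as a 7.8 kcal/mol barrier in electronic energy above the separated molecules at ωB97M-V/def2-TZVP//B3LYP-D3(BJ)/def2-SVP in the gas phase. On the height of the climb, the blind forecast of 17.0 kcal/mol for the barrier in electronic energy above the separated molecules at ωB97M-V/def2-TZVP//B3LYP-D3(BJ)/def2-SVP in the gas phase was 9.2 kcal/mol too high. Across the whole step I find a reaction energy in electronic energy between the separate, relaxed molecules of the two sides at ωB97M-V/def2-TZVP//B3LYP-D3(BJ)/def2-SVP in the gas phase that comes to -54.0 kcal/mol. The blind forecast of -41.0 kcal/mol for the reaction energy in electronic energy between the separate, relaxed molecules of the two sides at ωB97M-V/def2-TZVP//B3LYP-D3(BJ)/def2-SVP in the gas phase was 13.0 kcal/mol too high.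

Next, the kind of energy. Zero-point energy is the vibrational energy that a molecule keeps even in its lowest vibrational state. With it I get an 8.5 kcal/mol barrier in electronic energy with zero-point energy above the separated molecules at ωB97M-V/def2-TZVP//B3LYP-D3(BJ)/def2-SVP in the gas phase. The enthalpy comes next, as a 7.6 kcal/mol barrier in enthalpy above the separated molecules at ωB97M-V/def2-TZVP//B3LYP-D3(BJ)/def2-SVP in the gas phase. Then the free energy: going from electronic energy to free energy (harmonic, 1 atm) at B3LYP-D3(BJ)/def2-SVP in the gas phase raises the barrier, counted from the separated molecules, by 14.7 kcal/mol. The harmonic value is a 22.5 kcal/mol barrier in free energy (harmonic, 1 atm) above the separated molecules at ωB97M-V/def2-TZVP//B3LYP-D3(BJ)/def2-SVP in the gas phase. Treating the low modes differently leaves a 21.6 kcal/mol barrier in free energy (low modes after Grimme, 1 atm) above the separated molecules at ωB97M-V/def2-TZVP//B3LYP-D3(BJ)/def2-SVP in the gas phase. Changing the standard state as well leaves a 19.7 kcal/mol barrier in free energy (low modes after Grimme, 1 M) above the separated molecules at ωB97M-V/def2-TZVP//B3LYP-D3(BJ)/def2-SVP in the gas phase.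

Last, the starting point of the count. From where else can I count? The other starting point yields a 15.0 kcal/mol barrier in electronic energy above the complex of the two partners at ωB97M-V/def2-TZVP//B3LYP-D3(BJ)/def2-SVP in the gas phase.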